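In `C[C:3]#[N+:4][N-:9]c1ccccc1.C[C:5]#[C:2]CO>>C[c:3]1[n:4][n:9](-c2ccccc2)[c:2](CO)[c:5]1C`, the bonds to be made are C3-C5 and N9-C2. As drawn, from left to right, this step is a 1,3-dipolar cycloaddition of a nitrile imine to an alkyne. On the left stand two molecules. The nitrile imine `C[C:3]#[N+:4][N-:9]c1ccccc1` is a chain of three atoms: C3, which carries a methyl group, is joined by a triple bond to N4, which bears the formal positive charge, and N4 is joined to N9, which bears the formal negative charge and carries a phenyl group. The alkyne `C[C:5]#[C:2]CO` has its triple bond between C5, which carries a methyl group, and C2, which carries a hydroxymethyl group. On the right stands one molecule, `C[c:3]1[n:4][n:9](-c2ccccc2)[c:2](CO)[c:5]1C`, a pyrazole with no formal charges. C3-C5 is a new bond between the two carbon atoms that each carry a methyl group. N9-C2 is a new bond between the nitrogen atom that carries the phenyl group and the carbon atom that carries the hydroxymethyl group. These two new bonds close a five-membered ring of C3, N4, N9, C2 and C5, in which N4 alone carries no group. No pair of bonded atoms comes apart between the two sides of the drawing. What is gone is the triple bond between C3 and N4 and the triple bond between C5 and C2, and each of these two pairs stands in the product as a pair of neighbours in the ring. One set of geometries, optimised at B3LYP-D3(BJ)/def2-SVP, serves both levels; each reaction energy is taken between the separate, relaxed molecules of the two sides; electronic energies in the gas phase are used throughout. The reaction energy of this step is -96.5 kcal/mol at B3LYP/def2-SVP, -106.3 kcal/mol at B3LYP-D3(BJ)/def2-SVP: a shift of -9.8 kcal/mol. In this class, with 384 steps counted, the shift has its median at -7.7 kcal/mol; -9.7 kcal/mol to -5.3 kcal/mol holds eight of ten; this step, one of those counted, lies under that span. For a further step of this class, its reaction energy at B3LYP/def2-SVP less 7.7 kcal/mol stands for the one at B3LYP-D3(BJ)/def2-SVP, allowing 2.4 kcal/mol, that span's farthest reach from its median; the margin tells how well the one level can stand in for the other in this class, not how accurate either is. This step by the rule: -96.5 kcal/mol less 7.7 kcal/mol comes to -104.2 kcal/mol; at B3LYP-D3(BJ)/def2-SVP the calculation gives -106.3 kcal/mol; the difference, 2.1 kcal/mol, is inside the margin; since the margin is the span's longer side, a step beyond the end nearer the median can still lie inside it.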